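Start with the drawing, and ask what sits on the reacting atoms: `Br[C:1](=[CH2:2])/[CH:3]=[CH:9]\[CH:5]=[CH:4]/[CH3:6]>>Br/[C:1]([CH3:2])=[CH:3]/[CH:9]=[CH:5]\[CH:4]=[CH2:6]`. At one end of the chain, C2 is a terminal methylene, double-bonded to C1, and C1 carries the bromine. At the other end, C6 is a methyl carbon on C4, and H6 is one of its hydrogens. C3, C9 and C5 lie between them. What must change? The H6-C6 bond breaks and the H6-C2 bond forms. C1-C2 drops to a single bond and C3-C1 rises to a double bond. C9-C3 drops to a single bond and C5-C9 rises to a double bond. C4-C5 drops to a single bond and C6-C4 rises to a double bond.

As drawn, from left to right, this step is a [1,7]-sigmatropic hydrogen shift.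

What would you expect from the structures alone? The forecaster reasoned that the cis geometry at the internal double bonds would bring C6 and C2 close enough for the hydrogen to pass across. The forecaster pictured the hydrogen sliding from one face of a helical triene to the other. The forecaster thought that twisting the chain should reach such a transition state without much other distortion. The bromine on C1 should be a spectator. The forecaster guessed its barrier from these points.

For the reaction energy, the forecaster reasoned that C1 would end up on a trisubstituted double bond bearing bromine and methyl. That gain should be partly offset by the monosubstituted vinyl end. The forecaster expected a near balance, tipped downhill by the substitution at the bromine-bearing carbon.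

Time for the calculation: what follows is electronic energy at ωB97M-V/def2-TZVP on geometries from B3LYP-D3(BJ)/def2-SVP in the gas phase wherever nothing else is named, with each barrier counted from the reactant at its lowest located minimum. How high is the climb? The step has a barrier in electronic energy above the reactant at its lowest located minimum at ωB97M-V/def2-TZVP//B3LYP-D3(BJ)/def2-SVP in the gas phase that comes to 25.9 kcal/mol. The blind forecast of 23.0 kcal/mol for the barrier in electronic energy above the reactant at its lowest located minimum at ωB97M-V/def2-TZVP//B3LYP-D3(BJ)/def2-SVP in the gas phase came out 2.9 kcal/mol too low.

From where else can you count? The minimum at the reactant end of the path is a starting point of its own, and from it the step has a barrier in electronic energy above the minimum at the reactant end of the path at ωB97M-V/def2-TZVP//B3LYP-D3(BJ)/def2-SVP in the gas phase that comes to 23.9 kcal/mol.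

Now keep the geometries and change the level. With the saddle point and the minima on both sides kept as optimised at B3LYP-D3(BJ)/def2-SVP, the barrier in electronic energy above the reactant at its lowest located minimum in the gas phase comes to 18.9 kcal/mol at B3LYP-D3(BJ)/def2-SVP, 23.4 kcal/mol at M06-2X/6-31G(d), 19.0 kcal/mol at PBE0-D3(BJ)/def2-TZVP and 25.9 kcal/mol at ωB97M-V/def2-TZVP. What does each change do against the level of the geometry? Going from B3LYP-D3(BJ)/def2-SVP to M06-2X/6-31G(d)//B3LYP-D3(BJ)/def2-SVP, in electronic energy in the gas phase, raises the barrier, counted from the reactant at its lowest located minimum, by 4.5 kcal/mol. Going from B3LYP-D3(BJ)/def2-SVP to PBE0-D3(BJ)/def2-TZVP//B3LYP-D3(BJ)/def2-SVP, in electronic energy in the gas phase, moves the barrier, counted from the reactant at its lowest located minimum, by 0.1 kcal/mol, which counts as about the same.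

Last, what does a surrounding continuum do? Going from the gas phase to a conductor-like polarizable continuum model of acetonitrile at B3LYP-D3(BJ)/def2-SVP, in electronic energy, moves the barrier, counted from the reactant at its lowest located minimum, by 0.4 kcal/mol, which counts as about the same. Going from the gas phase to the SMD (solvation model based on density) continuum model of acetonitrile at B3LYP-D3(BJ)/def2-SVP, in electronic energy, moves the barrier, counted from the reactant at its lowest located minimum, by 0.2 kcal/mol, which counts as about the same. The other solvent comes next. Going from the gas phase to a conductor-like polarizable continuum model of toluene at B3LYP-D3(BJ)/def2-SVP, in electronic energy, moves the barrier, counted from the reactant at its lowest located minimum, by 0.2 kcal/mol, which counts as about the same. Going from the gas phase to the SMD (solvation model based on density) continuum model of toluene at B3LYP-D3(BJ)/def2-SVP, in electronic energy, moves the barrier, counted from the reactant at its lowest located minimum, by 0.1 kcal/mol, which counts as about the same.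

Where does the step lead? The step ends with a reaction energy of 0.1 kcal/mol in electronic energy between the minima at the two ends of the path at ωB97M-V/def2-TZVP//B3LYP-D3(BJ)/def2-SVP in the gas phase. The calculation also has a reaction energy of -0.4 kcal/mol in electronic energy between the minima at the two ends of the path at B3LYP-D3(BJ)/def2-SVP in the gas phase. The step also shows a reaction energy of -3.2 kcal/mol in electronic energy between the separate, relaxed molecules of the two sides at ωB97M-V/def2-TZVP//B3LYP-D3(BJ)/def2-SVP in the gas phase. The blind forecast of -2.0 kcal/mol for the reaction energy in electronic energy between the separate, relaxed molecules of the two sides at ωB97M-V/def2-TZVP//B3LYP-D3(BJ)/def2-SVP in the gas phase came out 1.2 kcal/mol too high, which counts as a hit.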